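`C[C:5]1=[C:7](c2ccc(F)cc2)[CH2:6][C:4](=[O:1])[CH2:9]1`

Start with what stands on the ring, and keep your pencil on the drawing. C4 is a carbonyl carbon, double-bonded to O1, and it has a methylene neighbour on each side, C6 and C9. C6 is bonded to C7, and C7 carries the para-fluorophenyl group. C9 is bonded to C5, and C5 carries a methyl group. C5 and C7 share the one carbon-carbon double bond of the ring. Count the ring atoms and you get five: C4, C6, C7, C5 and C9. So you are looking at a cyclic ketone in which each methylene carbon stands between the carbonyl carbon and an alkene carbon.

What happens to this ring? Here is the reaction as drawn: `C[C:5]1=[C:7](c2ccc(F)cc2)[CH2:6][C:4](=[O:1])[CH2:9]1>>C[C:5]([C:7](c1ccc(F)cc1)=[CH2:6])=[CH2:9].[C-:4]#[O+:1]`. Follow the labels and you see the carbonyl unit leave as carbon monoxide. What remains is an open chain of four carbons, C6, C7, C5 and C9, with the aryl group still on C7 and the methyl group still on C5.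

Which bonds have to go? C6-C4 breaks and C9-C4 breaks, the two bonds that hold C4 in the ring. And what becomes of the chain? Its two ends are now methylene carbons, and the drawing gives each of them a double bond. The one double bond in the middle of the chain has become two at its ends, so you have a diene. Do any two atoms that were apart become bonded? No: every change here is a break or a change of bond order. One molecule becomes two, and the question now is how high the saddle point stands on the way there.

No structure was relaxed in a solvent: each number there rests on single points at the gas-phase geometries and is set against the gas phase; energies are electronic, at B3LYP-D3(BJ)/def2-SVP, the barrier counted from the minimum at the reactant end of the path; 0.5 kcal/mol or less counts as about the same. For this loss of carbon monoxide the calculation finds a barrier of 56.2 kcal/mol in the gas phase. Acetonitrile raises the barrier by 2.5 kcal/mol in the conductor-like model and raises it by 4.6 kcal/mol in SMD. Toluene raises the barrier by 1.4 kcal/mol in the conductor-like model and raises it by 3.6 kcal/mol in SMD. Acetonitrile leaves the barrier 1.1 kcal/mol above where toluene leaves it, both in the conductor-like model. The charges are IAO charges. The labelled atoms are the carbonyl carbon C4 and its oxygen O1, the methylene carbons C6 and C9, and the alkene carbons C5 and C7: C6-C4 and C9-C4 break, C6-C7 and C5-C9 rise to double bonds, C7-C5 drops to a single bond, and C4-O1 rises to a triple bond. Signs aside, the labelled atoms bear 0.39 e less charge at the transition state than at the reactant end of the path. Take 100 steps computed alike whose labelled atoms bear over 0.10 e less charge, signs aside, at the transition state: acetonitrile in the conductor-like model lowers the barrier in 31 of them, leaves it about the same in 36 and raises it in 33; this step is among the 33 with the higher barrier; in SMD acetonitrile raises this step's barrier.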